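Start with the groups on the reacting atoms. In the diene `Cl/[CH:8]=[CH:2]\[CH:5]=[CH2:9]` a chlorine sits on C8, one end of the four-carbon chain, while the other end, C9, is a plain methylene carbon. In the alkene `COC(=O)[C:1](CO)=[CH2:6]` C1 bears both a methyl ester group and a hydroxymethyl group, and C6 is an unsubstituted methylene end.

Which bonds must change to reach `COC(=O)[C@@:1]1(CO)[C@H:8](Cl)[CH:2]=[CH:5][CH2:9][CH2:6]1`? C9-C6 forms and C8-C1 forms, so a six-membered carbocycle closes. C5-C2 rises to a double bond. C9-C5 drops to a single bond, C2-C8 drops to a single bond, and C6-C1 drops to a single bond. The two substituted carbons, C8 and C1, end up as neighbours in the product, and both become stereocentres.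

What shape does the saddle point have? In the calculation the reacting atoms form a ring of six atoms there, the diene is s-cis, and the approach is endo. This saddle point and the minima on both sides of it were optimised at B3LYP-D3(BJ)/def2-SVP; every other level is a single point on those geometries.

How high is the barrier, and what does each of the other levels make of it? Energies need a convention: the level is B3LYP-D3(BJ)/def2-SVP in the gas phase and the energies are given in electronic energy, unless something else is named; a barrier is counted from the separated molecules.

For the geometry's own level the result is a barrier in electronic energy above the separated molecules at B3LYP-D3(BJ)/def2-SVP in the gas phase that comes to 16.7 kcal/mol. With the next basis set the single points yield a barrier in electronic energy above the separated molecules at B3LYP-D3(BJ)/6-31G(d)//B3LYP-D3(BJ)/def2-SVP in the gas phase that comes to 17.5 kcal/mol. The third level in the series comes out with a barrier in electronic energy above the separated molecules at B3LYP-D3(BJ)/def2-TZVP//B3LYP-D3(BJ)/def2-SVP in the gas phase that comes to 21.6 kcal/mol.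

What does the step release once the ring is closed? The optimised structures give a -45.6 kcal/mol reaction energy in electronic energy between the separate, relaxed molecules of the two sides at B3LYP-D3(BJ)/def2-SVP in the gas phase. The single points of the second level lead to a -44.8 kcal/mol reaction energy in electronic energy between the separate, relaxed molecules of the two sides at B3LYP-D3(BJ)/6-31G(d)//B3LYP-D3(BJ)/def2-SVP in the gas phase. The third level has a -36.0 kcal/mol reaction energy in electronic energy between the separate, relaxed molecules of the two sides at B3LYP-D3(BJ)/def2-TZVP//B3LYP-D3(BJ)/def2-SVP in the gas phase.

How do the barriers stand against that of the geometry's own level? As for the second level, going from B3LYP-D3(BJ)/def2-SVP to B3LYP-D3(BJ)/6-31G(d)//B3LYP-D3(BJ)/def2-SVP, in electronic energy in the gas phase, moves the barrier, counted from the separated molecules, by 0.8 kcal/mol, which counts as about the same. As for the third, going from B3LYP-D3(BJ)/def2-SVP to B3LYP-D3(BJ)/def2-TZVP//B3LYP-D3(BJ)/def2-SVP, in electronic energy in the gas phase, raises the barrier, counted from the separated molecules, by 5.0 kcal/mol. Outside that comparison, ωB97M-V/def2-TZVP, which benchmarks usually find more accurate, gives this step a barrier of 24.4 kcal/mol and a reaction energy of -45.8 kcal/mol on the same geometries.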